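How far along its path does the saddle point of this step lie, and where does that place it among the steps of its class?

At the reactant end of the path, with every bond still as drawn, there is one molecule, `C[C@@H]1[C@@H](C=O)[C@H]2C=N[C@]1(c1ccccc1)N=N2`. The step as drawn is `C[C@@H]1[C@@H](C=O)[C@H:5]2[CH:8]=[N:9][C@:7]1(c1ccccc1)[N:4]=[N:1]2>>C[C@@H]1[C@@H](C=O)[CH:5]=[CH:8][N:9]=[C:7]1c1ccccc1.[N:1]#[N:4]`. As drawn, from left to right, this step is a retro-Diels-Alder loss of dinitrogen from the bicyclic adduct of an azine and an alkene.

The reactant has two bridgehead carbons, C5 and C7, and three bridges of two atoms each run between them. One bridge is the pair N1 and N4, joined by a double bond, with N1 on C5 and N4 on C7. A second bridge is the pair C8 and N9, also joined by a double bond, with C8 on C5 and N9 on C7. The third bridge is a pair of saturated ring carbons. Any two of these bridges close a six-membered ring.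

The substituents stand as follows. C7 carries a phenyl group and no hydrogen, whereas C5 carries one hydrogen. C8 carries one hydrogen, and N9, N1 and N4 carry nothing. In the third bridge, the carbon bonded to C7 bears a methyl group, and the carbon bonded to C5 bears an aldehyde group. Both of these carbons also carry one hydrogen each.

Now the changes between the labelled atoms. Two bonds break: C7-N4 and N1-C5. No bond forms between atoms that were unbonded in the reactant. The N4-N1 bond rises to a triple bond, and this pair leaves as dinitrogen, `N#N`. In the remaining skeleton, C8-N9 drops to a single bond. C7-N9 rises to a double bond. C5-C8 rises to a double bond.

What stays behind is `C[C@H]1[C:7](c2ccccc2)=[N:9][CH:8]=[CH:5][C@@H]1C=O`. It is a six-membered ring with one nitrogen atom. Its ring runs from C5 to C8, N9 and C7, then through the two saturated carbons back to C5. The phenyl group now stands on the doubly bonded carbon C7. The methyl and aldehyde groups keep their places on the saturated carbons, and the drawing changes nothing within them.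

A bond's progress is the share made of its change in Wiberg bond order from end to end of the path; the energies, electronic, in the gas phase, at B3LYP-D3(BJ)/def2-SVP, count from the minimum at the reactant end of the path. The barrier comes to 7.0 kcal/mol, the reaction energy to -32.6 kcal/mol. The saddle point in numbers: C7-N4 1.80 Å (bond order 0.57) and N1-C5 1.83 Å (bond order 0.57). At the saddle point the two breaking bonds have come 38% of their way on the mean; its class, 376 steps computed alike, has a median of 39%, with eight of ten from 36% to 42%: this step lies inside that span. Halved at the median of their reaction energies, -35.3 kcal/mol, these steps show a median of 38% at the saddle points of the more downhill half and of 39% in the other half: within a point of each other: in this class the two halves do not part; this step is of the less downhill half. Three classes computed alike, in the order of their median reaction energies, each with that median and with the median of how far the bonds have come at its saddle points: this step's class, 376 steps: -35.3 kcal/mol, 39%; a Diels-Alder reaction of a 2-pyrone with an alkene, 181 steps: -14.4 kcal/mol, 40%; an azide-tetrazole ring closure, 421 steps: +1.0 kcal/mol, 36%. Within 3 points of the median of this step's class: there lie eight of ten or more of its steps, and so much a next step of the class has to allow for. At the more reliable ωB97M-V/def2-TZVP the median reaction energy for the Diels-Alder reaction of a 2-pyrone with an alkene would be about -21 kcal/mol in place of -14.4 kcal/mol. At ωB97M-V/def2-TZVP the median reaction energy for the azide-tetrazole ring closure would be about -5 kcal/mol in place of +1.0 kcal/mol, so over half of the steps counted for it are downhill, not uphill.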